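Which bonds change in the step `CCC[C:8](=[O:9])[CH2:5][B:6](C)C>>CCC[C:8]([O:9][B:6](C)C)=[CH2:5]`, and what does each reacting atom carry on either side of the arrow?

The bond B6-O9 has to be made, and the bond B6-C5 has to be broken. As drawn, from left to right, this step is a 1,3-shift of boron from carbon to oxygen in an alpha-boryl ketone.

The reactant is an open-chain molecule with one carbonyl group. C8 is the carbonyl carbon: it is double-bonded to O9 and singly bonded to C5 and to an unbranched propyl chain. C5 is a methylene carbon with two hydrogens, and its remaining bond goes to B6. B6 carries two methyl groups besides C5, which gives it three single bonds, all three to carbon, and it is drawn neutral. O9 has C8 as its sole neighbour. B6 and O9 stand at the two ends of a chain of four atoms, B6, C5, C8 and O9, and share no bond in the reactant.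

Two other bonds change in the same step, and both lie inside that chain. C5-C8 rises to a double bond. C8-O9 drops to a single bond. The propyl chain, the two methyl groups and the two hydrogens on C5 each stay on the atom that carries them in the reactant, and reactant and product are isomers.

New in the product are the boron-oxygen bond and the carbon-carbon double bond: O9 now links C8 to B6, and C5 is a methylene end.

Both barriers count from the reactant at its lowest located minimum, at B3LYP-D3(BJ)/def2-SVP in the gas phase, with geometries and harmonic frequencies of that level; in this class one molecule passes through the saddle point. Zero-point energy is what a molecule's vibrations keep at absolute zero; a barrier takes in its change from starting point to saddle point. A correction of -0.1 kcal/mol leads from 10.4 kcal/mol in electronic energy to 10.3 kcal/mol with zero-point energy. In the 59 reactions counted for this class the median correction is -0.8 kcal/mol, four in five from -2.0 kcal/mol to -0.1 kcal/mol. Among these reactions a correction of -0.8 kcal/mol brought the electronic barrier to the one with zero-point energy, within a margin of 1.2 kcal/mol, in at least four cases in five. For this reaction the median correction gives 9.6 kcal/mol, the computed barrier 10.3 kcal/mol: a gap of 0.7 kcal/mol, inside the margin.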